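The forecaster could see the two drawn molecules, the list of bonds that change, and the method to be used; it could see no energy, no length and no bond order. As drawn, partner A is `[CH2:7]=[CH:2]OC(=O)OC`, which bears C2 and C7, and partner B is `C[C:5](=[O:4])[O:6][OH:10]`, which bears H10, O4, C5, O6 and O10. The whole event is `COC(=O)O[CH:2]=[CH2:7].C[C:5](=[O:4])[O:6][OH:10]>>COC(=O)O[C@H:2]1[CH2:7][O:10]1.C[C:5]([OH:4])=[O:6]`. The structures say what has to happen. O10 is the outer oxygen of the peroxide unit and carries H10. The bonds C7-O10 and C2-O10 form, which closes a three-membered ring in the product. O10-O6 breaks, O10-H10 breaks, and H10-O4 forms, so that H10 ends on the oxygen that was drawn as the carbonyl oxygen of partner B. C2 carries the oxygen of the methyl carbonate group, while C7 is a plain methylene end.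

From these structures the forecaster reasoned that O10 would be handed to both alkene carbons in one act of electrophilic oxygen transfer. It reasoned that the oxygen on C2 should feed lone-pair density into the double bond, but that this donation would be damped by the pull of the carbonate carbonyl group. The forecaster concluded that the alkene should be somewhat richer in electrons than an unsubstituted terminal one, and that the barrier should therefore lie a little under that of such an alkene. For the geometry, the forecaster pictured a saddle point that would be reached before much had been reorganised on the peracid side. The peroxide bond was expected to be stretched noticeably without yet being cleaved. The proton was expected to lean toward O4 while its original bond to O10 would be only slightly lengthened. The forecaster judged that the new bonds to carbon should still be long, and that the transition state would therefore be early.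

The calculated geometry comes next, beginning with the peroxide bond. The optimised path has O10-O6 at 1.43 Å at the reactant end of the path, and the saddle point has O10-O6 at 1.86 Å at the transition state. For this length, the forecast of 1.86 Å for O10-O6 is exactly the calculated value and counts as a hit. The proton is the second item. At the saddle point the calculation places O10-H10 at 1.01 Å and H10-O4 at 1.62 Å. The forecast of 1.65 Å for H10-O4 is 0.03 Å longer than the calculated value and counts as a hit. On the carbon side, C2-O10 at the transition state, 2.17 Å, is longer than C7-O10, 1.99 Å.

How high does this saddle point lie? Here a convention is needed: energies are given in enthalpy at ωB97M-V/def2-TZVP//B3LYP-D3(BJ)/def2-SVP in the gas phase, unless something else is named, and a barrier is counted from the separated molecules. In the calculation the two partners have to overcome a 27.4 kcal/mol barrier in enthalpy above the separated molecules at ωB97M-V/def2-TZVP//B3LYP-D3(BJ)/def2-SVP in the gas phase. On the height, the blind forecast of 15.0 kcal/mol for the barrier in enthalpy above the separated molecules at ωB97M-V/def2-TZVP//B3LYP-D3(BJ)/def2-SVP in the gas phase lies 12.4 kcal/mol under the calculated value. The cost of deforming the two partners is unevenly spread, since the electronic distortion energy of partner A at B3LYP-D3(BJ)/def2-SVP in the gas phase, 5.7 kcal/mol, is smaller than that of partner B, 29.1 kcal/mol.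

There remains the question of how far the bonds have come at that point. For what follows, charges are IAO charges and bond orders are Wiberg bond orders in the IAO basis, at B3LYP-D3(BJ)/def2-SVP. For the peroxide bond, O10-O6 has made 49% of its change in bond order at the transition state, and for the bond to the methylene carbon, C7-O10 has made 40% of its change in bond order. At the proton, O10-H10 has made 10% of its change in bond order. Over the whole set, the several forming and breaking bonds have made 27% of their change in bond order on average. Regarding the position of the saddle point on the path, the blind forecast that the transition state would be early holds: this is an early transition state.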